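`CCC[n:8]1[n:9][n:5][c:3](C)[n:6]1`

How high is the barrier of this step, and how does the number depend on the kind of energy and the level of theory? A propyl group sits on N8 and a methyl group on C3. N6 joins C3 to N8, while N9 and N5 lie on the other side of the ring and carry no group. The reactant is a ring of five atoms, four nitrogens and one carbon. The step as drawn is `CCC[n:8]1[n:9][n:5][c:3](C)[n:6]1>>CCC[N-:8][N+:6]#[C:3]C.[N:9]#[N:5]`. C3-N5 and N8-N9 break, and N9 and N5 leave as dinitrogen. On the other product, N8 carries a formal negative charge and N6 a formal positive charge, with a triple bond drawn between N6 and C3.

The step drawn here, read from left to right, is a loss of dinitrogen from a 2,5-disubstituted tetrazole to a nitrile imine.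

The forecaster reasoned that the propyl group on N8 should give no special help to the negative end of the dipole. It reasoned that the methyl group on C3 should help the cationic carbon a little. It expected neither group to lower the barrier much. The forecaster judged the step to be unactivated. It reasoned that such a thermally robust ring should fragment only at high temperature. The forecaster reasoned that the strong triple bonds of the products should be set against the extra sigma bonds of the ring. It expected the fragmentation to be uphill on the electronic surface, since a nitrile imine should be a reactive dipole of high energy.

The level is ωB97M-V/def2-TZVP//B3LYP-D3(BJ)/def2-SVP in the gas phase and the energies are given in electronic energy, unless something else is named; a barrier is counted from the minimum at the reactant end of the path. The calculation gives a barrier in electronic energy above the minimum at the reactant end of the path at ωB97M-V/def2-TZVP//B3LYP-D3(BJ)/def2-SVP in the gas phase that comes to 51.8 kcal/mol. As to this climb, the blind forecast of 42.0 kcal/mol for the barrier in electronic energy above the minimum at the reactant end of the path at ωB97M-V/def2-TZVP//B3LYP-D3(BJ)/def2-SVP in the gas phase lies 9.8 kcal/mol under the calculated value.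

The bare electronic energy is only the first rung of a ladder of kinds. The next rung brings a barrier in electronic energy with zero-point energy above the minimum at the reactant end of the path at ωB97M-V/def2-TZVP//B3LYP-D3(BJ)/def2-SVP in the gas phase that comes to 48.0 kcal/mol. Then comes a barrier in enthalpy above the minimum at the reactant end of the path at ωB97M-V/def2-TZVP//B3LYP-D3(BJ)/def2-SVP in the gas phase that comes to 48.6 kcal/mol. The free energy of activation is the free-energy difference between the saddle point and the reactant minimum, the quantity that enters the rate of the step. The harmonic treatment yields a barrier in free energy (harmonic, 1 atm) above the minimum at the reactant end of the path at ωB97M-V/def2-TZVP//B3LYP-D3(BJ)/def2-SVP in the gas phase that comes to 47.4 kcal/mol. Grimme's treatment of the low modes yields a barrier in free energy (low modes after Grimme, 1 atm) above the minimum at the reactant end of the path at ωB97M-V/def2-TZVP//B3LYP-D3(BJ)/def2-SVP in the gas phase that comes to 47.3 kcal/mol. Under the other standard state stands a barrier in free energy (harmonic, 1 M) above the minimum at the reactant end of the path at ωB97M-V/def2-TZVP//B3LYP-D3(BJ)/def2-SVP in the gas phase that comes to 47.4 kcal/mol. Its counterpart is a barrier in free energy (low modes after Grimme, 1 M) above the minimum at the reactant end of the path at ωB97M-V/def2-TZVP//B3LYP-D3(BJ)/def2-SVP in the gas phase that comes to 47.3 kcal/mol.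

The same geometries can also be taken to other levels. Keeping the structures of the saddle point and of the minima on both sides as B3LYP-D3(BJ)/def2-SVP gave them, the barrier in electronic energy above the minimum at the reactant end of the path in the gas phase is 44.8 kcal/mol at B3LYP-D3(BJ)/def2-SVP, 44.0 kcal/mol at B3LYP/6-31G(d), 52.5 kcal/mol at M06-2X/6-31G(d) and 51.8 kcal/mol at ωB97M-V/def2-TZVP. That row holds two shifts. Going from B3LYP-D3(BJ)/def2-SVP to B3LYP/6-31G(d)//B3LYP-D3(BJ)/def2-SVP, in electronic energy in the gas phase, moves the barrier, counted from the minimum at the reactant end of the path, by 0.9 kcal/mol, which counts as about the same. Going from B3LYP-D3(BJ)/def2-SVP to M06-2X/6-31G(d)//B3LYP-D3(BJ)/def2-SVP, in electronic energy in the gas phase, raises the barrier, counted from the minimum at the reactant end of the path, by 7.6 kcal/mol.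

The path ends at the separated nitrile imine and dinitrogen. The step has a 27.5 kcal/mol reaction energy in electronic energy between the minima at the two ends of the path at ωB97M-V/def2-TZVP//B3LYP-D3(BJ)/def2-SVP in the gas phase. The blind forecast of 18.0 kcal/mol for the reaction energy in electronic energy between the minima at the two ends of the path at ωB97M-V/def2-TZVP//B3LYP-D3(BJ)/def2-SVP in the gas phase lies 9.5 kcal/mol under the calculated value. The same two ends show a 25.7 kcal/mol reaction energy in electronic energy between the minima at the two ends of the path at B3LYP-D3(BJ)/def2-SVP in the gas phase.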